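Student: When somebody quotes the barrier of this rearrangement, which number do they mean?

Tutor: Let us look at the molecule before any number. In `CO/[CH:3]=[CH:4]/[O:2][CH2:5]/[CH:6]=[CH:8]/C` the oxygen O2 links a vinyl unit, C3 and C4, to an allyl unit, C5, C6 and C8. C3 carries a methoxy group and C8 carries a methyl group. On the way to `CO[C@@H:3]([C@@H:8](C)[CH:6]=[CH2:5])[CH:4]=[O:2]` the bond C3-C8 forms and the bond O2-C5 breaks. C4-O2 rises to a double bond, and so does C5-C6. C3-C4 drops to a single bond, as does C6-C8. The reacting atoms form a ring of six atoms at the transition state, and its shape is a boat.

The forecaster reasoned that the methoxy group would steady the starting enol ether and give small help to bond formation. It reasoned that the methyl group would bring the two ends of the new bond into closer contact in a boat. The forecaster expected the boat to cost extra over a chair, and it reasoned upward from the barrier of an unsubstituted chair. For the reaction energy the forecaster expected a strong drive from the new carbonyl group and the new carbon-carbon bond. It thought that the lost conjugation of the enol ether and the shift to a terminal alkene would take some of that back.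

Now the convention: energies are given in electronic energy at ωB97M-V/def2-TZVP//B3LYP-D3(BJ)/def2-SVP in the gas phase, unless something else is named, and a barrier is counted from the reactant at its lowest located minimum. The saddle point then stands behind a 33.2 kcal/mol barrier in electronic energy above the reactant at its lowest located minimum at ωB97M-V/def2-TZVP//B3LYP-D3(BJ)/def2-SVP in the gas phase. On the height of the climb, the blind forecast of 33.0 kcal/mol for the barrier in electronic energy above the reactant at its lowest located minimum at ωB97M-V/def2-TZVP//B3LYP-D3(BJ)/def2-SVP in the gas phase came out 0.2 kcal/mol too low, which counts as a hit. The blind forecast of -16.0 kcal/mol for the reaction energy in electronic energy between the separate, relaxed molecules of the two sides at ωB97M-V/def2-TZVP//B3LYP-D3(BJ)/def2-SVP in the gas phase came out 2.2 kcal/mol too high.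

Next we change the kind of energy. With vibrations at rest included, going from electronic energy to electronic energy with zero-point energy at B3LYP-D3(BJ)/def2-SVP in the gas phase lowers the barrier, counted from the reactant at its lowest located minimum, by 1.7 kcal/mol. The enthalpy of activation is the difference in heat content between the saddle point and the reactant, thermal terms included. For this step going from electronic energy to enthalpy at B3LYP-D3(BJ)/def2-SVP in the gas phase lowers the barrier, counted from the reactant at its lowest located minimum, by 2.1 kcal/mol. The harmonic treatment yields a 32.8 kcal/mol barrier in free energy (harmonic, 1 atm) above the reactant at its lowest located minimum at ωB97M-V/def2-TZVP//B3LYP-D3(BJ)/def2-SVP in the gas phase. Treating the soft vibrations separately leaves a 32.3 kcal/mol barrier in free energy (low modes after Grimme, 1 atm) above the reactant at its lowest located minimum at ωB97M-V/def2-TZVP//B3LYP-D3(BJ)/def2-SVP in the gas phase.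

Then the method changes while the structures stay: on the geometries optimised at B3LYP-D3(BJ)/def2-SVP, the saddle point's and those of the minima on both sides, the barrier in electronic energy above the reactant at its lowest located minimum in the gas phase comes to 25.2 kcal/mol at B3LYP-D3(BJ)/def2-SVP, 23.7 kcal/mol at B3LYP-D3(BJ)/6-31G(d), 34.4 kcal/mol at M06-2X/6-31G(d), 29.3 kcal/mol at PBE0-D3(BJ)/def2-SVP and 33.2 kcal/mol at ωB97M-V/def2-TZVP. A surrounding medium comes at the end: going from the gas phase to the SMD (solvation model based on density) continuum model of acetonitrile at B3LYP-D3(BJ)/def2-SVP, in electronic energy, lowers the barrier, counted from the reactant at its lowest located minimum, by 1.3 kcal/mol, and going from the gas phase to the SMD (solvation model based on density) continuum model of toluene at B3LYP-D3(BJ)/def2-SVP, in electronic energy, moves the barrier, counted from the reactant at its lowest located minimum, by 0.7 kcal/mol, which counts as about the same.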